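The bonds change in one ring, the six-membered ring of the reactant in `O=[S@:8]1[CH2:3][CH:2]=[CH:7][C@@H:6](c2ccc(Br)cc2)[O:5]1>>O=[S:8]=[O:5].Brc1ccc(/[CH:6]=[CH:7]/[CH:2]=[CH2:3])cc1`.

The step drawn here, read from left to right, is a retro-hetero-Diels-Alder loss of sulfur dioxide from a sultine to a diene.

Which atoms make up that ring? From sulfur, S8 is bonded to C3, a methylene carbon; C3 is bonded to C2; C2 is double-bonded to C7; C7 is bonded to C6; C6 is bonded to O5; and O5 is bonded back to S8.

What sits at these atoms? S8 also carries an oxygen outside the ring, doubly bonded, and it is a stereocentre. C6 bears one hydrogen and a para-bromophenyl group, and it is a stereocentre as well. C2 and C7 bear one hydrogen each.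

Which bonds are lost? Two bonds break, C3-S8 and C6-O5, and the ring opens into a chain of four carbons and a unit of S8 with its oxygens.

What is new in the products? O5-S8 rises to a double bond, giving sulfur dioxide, `O=S=O`. C3-C2 and C7-C6 each rise to a double bond and C2-C7 drops to a single bond, giving the diene `[CH2:3]=[CH:2]/[CH:7]=[CH:6]/c1ccc(Br)cc1`, with a methylene end at C3 and the aryl group on C6, its C7-C6 double bond drawn trans.

B3LYP-D3(BJ)/def2-SVP, gas phase, for energies, geometries and harmonic frequencies alike; in this class one molecule passes through the saddle point, and both barriers count from the reactant at its lowest located minimum.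

The energy that vibrations keep at absolute zero, the zero-point energy, differs between starting point and saddle point: that difference is added to the electronic barrier.

-1.6 kcal/mol: that is the correction of this step, whose barrier is 16.4 kcal/mol in electronic energy and 14.8 kcal/mol with zero-point energy.

In the 324 steps counted for this class the median correction is -1.7 kcal/mol, four in five from -1.9 kcal/mol to -1.5 kcal/mol; this step's correction lies inside that range.

An estimate for a further step of the class: its electronic barrier with 1.7 kcal/mol taken off, give or take 0.2 kcal/mol; at least four counted steps in five bear that out.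

16.4 kcal/mol less 1.7 kcal/mol leaves 14.7 kcal/mol; computed: 14.8 kcal/mol; the gap, 0.1 kcal/mol, lies inside the margin.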